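The groups on the reacting atoms stand in the drawing itself: `[CH:2]#[N+:8][CH2-:6].C[C:9](C1CC1)=[CH2:4]>>C[C@@:9]1(C2CC2)[CH:2]=[N:8][CH2:6][CH2:4]1`. As drawn, from left to right, this step is a 1,3-dipolar cycloaddition of a nitrile ylide to an alkene.

The ylide is a chain of three heavy atoms. C2 is its terminal carbon and bears one hydrogen; a triple bond joins it to N8, the central nitrogen, which carries the formal positive charge. A single bond joins N8 to C6, a methylene end with the formal negative charge. Neither end of the chain bears anything beyond hydrogen, and the two formal charges cancel across the molecule. The alkene has two distinct ends. C4 is a bare methylene end with two hydrogens. C9 bears no hydrogen: a methyl group and a cyclopropyl group sit on it, and the three-membered carbocycle is joined to C9 through one of its ring carbons.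

Two bonds form, and each joins an end of the ylide to an end of the alkene. C2-C9 forms between the terminal carbon of the ylide and the substituted alkene carbon, and C6-C4 forms between the two methylene ends. C9-C4 drops to a single bond. The product has a new five-membered ring that holds C9, C2, N8, C6 and C4, with nitrogen as its one heteroatom. A double bond now links C2 and N8 inside that ring, and the formal charges are gone. C2 keeps its hydrogen, C6 and C4 are ring methylene groups, and C9 is a quaternary centre bearing the methyl group, the cyclopropyl group, C2 and C4, drawn with one defined configuration.

On geometries from B3LYP-D3(BJ)/def2-SVP throughout: electronic energies in the gas phase, with barriers from the separated molecules. 6.9 kcal/mol at B3LYP-D3(BJ)/def2-SVP, 9.7 kcal/mol at ωB97M-V/def2-TZVP: this step's barrier moves by +2.8 kcal/mol between the two. Of its class 104 steps are computed alike: for them that move has a median of +2.7 kcal/mol, and eight of ten lie between +2.2 kcal/mol and +3.2 kcal/mol: this step lies inside that span. Add the class's median to a barrier at B3LYP-D3(BJ)/def2-SVP: in eight of ten or more of these steps the sum lay within 0.5 kcal/mol of the barrier at ωB97M-V/def2-TZVP; on a next step of the class allow for as much. For this step too the sum came within the allowance: 9.6 kcal/mol, 0.1 kcal/mol from its barrier at ωB97M-V/def2-TZVP; without the median added the miss is 2.8 kcal/mol; this step is one of the 104 steps counted.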